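The question is what happens, bond by bond, along the step `C[CH:7](C)[N:4]=[C:8]=O>>C[C:7]1(C)[C:8](=O)[NH:4]1`, and how high its barrier stands.

Start with the groups around the reacting atoms. C7 carries two methyl groups and H7, and its remaining bond goes to N4. N4 bears no hydrogen and is joined to C8 by a double bond. C8 stands between N4 and its oxygen with a double bond to each, so the reactant is an isocyanate with an isopropyl group on nitrogen. Both drawings hold the same atoms, so this is a step of one molecule and no partner comes in. In the product C7, C8 and N4 stand in a three-membered ring. C7 keeps its two methyl groups, C8 keeps its oxygen as a carbonyl, and N4 now carries the former H7. Set side by side, the drawings say that C7-C8 forms, N4-H7 forms, C7-H7 breaks and N4-C8 drops to a single bond. At the transition state the reacting atoms form a ring of four atoms.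

The forecaster reasoned that the step would give up a stable cumulated system and a strong carbon-hydrogen bond for a three-membered ring with a carbonyl and a new nitrogen-hydrogen bond. It concluded that the step should be strongly uphill and that the transition state should sit late. The forecaster inferred that the reverse ring opening would be the easy direction. The barrier was expected to combine that reaction energy with a reverse barrier. The forecaster argued that the C7-H7 bond would have to loosen before C7 could bond to C8. It expected the hydrogen to be on its way to N4 with the new carbon-carbon bond still largely unformed. The forecaster pictured two stages through one saddle, with the hydrogen migrating first and the ring closing next. The forecaster expected the breaking of C7-H7 to run ahead of the completion of N4-H7.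

Now the calculation, and the terms in which it speaks. Barriers are counted from the minimum at the reactant end of the path; unless something else is named they are given in electronic energy, in the gas phase, at B3LYP-D3(BJ)/def2-SVP. The bond orders are of Wiberg's kind, in the IAO basis.

Three atom pairs carry the account of the path: C7 and C8, N4 and H7, C7 and H7. At each point the things to look at are the length and the bond order of each pair, next to the energy. Take a point on the climb. 24% into the stretch of the path in which the bonds change, the electronic energy at B3LYP-D3(BJ)/def2-SVP in the gas phase stands at 48.5 kcal/mol above the minimum at the reactant end of the path; C7-C8 is 1.88 Å long (bond order 0.26), N4-H7 is 1.98 Å long (0.01), C7-H7 is 1.09 Å long (0.90).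

The next place to look is the top of the profile, with the same three pairs in view. 74% into that stretch the energy stands at 82.1 kcal/mol; C7-C8 is 1.55 Å long (bond order 0.77), N4-H7 is 1.35 Å long (0.34), C7-H7 is 1.21 Å long (0.53). The point at 74% of that stretch is not the path's end: its energy stands 47.6 kcal/mol above the minimum at the product end of the path. The step has a 34.5 kcal/mol reaction energy in electronic energy between the minima at the two ends of the path at B3LYP-D3(BJ)/def2-SVP in the gas phase.

Where on the path does the saddle lie? The transition state lies at 74% of the stretch of the path in which the bonds change. On its position: the blind forecast that the transition state would be late does not hold: judged by how far the bond changes have come, the transition state is central.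

How high is that saddle? The calculation arrives at a barrier of 82.1 kcal/mol in electronic energy above the minimum at the reactant end of the path at B3LYP-D3(BJ)/def2-SVP in the gas phase. Next to it stands a barrier of 78.2 kcal/mol in electronic energy above the minimum at the reactant end of the path at ωB97M-V/def2-TZVP//B3LYP-D3(BJ)/def2-SVP in the gas phase. The blind forecast of 72.0 kcal/mol for the barrier in electronic energy above the minimum at the reactant end of the path at B3LYP-D3(BJ)/def2-SVP in the gas phase lies 10.1 kcal/mol under the calculated value.

Do the bonds change together or one after the other? Take the carbon-carbon bond and the breaking bond. C7-C8 is half changed at 46% of the stretch of the path in which the bonds change, and C7-H7 is half changed at 77% of that stretch. The new bond to nitrogen comes next. N4-H7 is half changed at 78% of that stretch. For the carbon-carbon bond against each of the two bonds to hydrogen, along the path C7-C8 changes before C7-H7, and along the path C7-C8 changes before N4-H7. The saddle itself gives the same comparison in its own structure: C7-C8 is further along than C7-H7 at the transition state, and at the transition state, N4-H7 is less advanced than C7-C8. So the blind forecast that C7-H7 would loosen and the hydrogen migrate first, with C7-C8 still largely unformed, does not hold. The blind forecast that the path would run in two stages does not hold: the path has a single stage. Regarding the two bonds to H7, the forecast that C7-H7 would change before N4-H7 along the path stays open: the calculation does not settle it.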